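Read the bonds off this reaction before anything else: `COc1ccc([C:3]2=[CH:1][C:5](=O)[C@H:2]2C#N)cc1>>COc1ccc(/[C:3]([CH:1]=[C:5]=O)=[CH:2]/C#N)cc1`. Which bond has to go? C5-C2 breaks, and the four-membered ring as drawn, with C1, C3, C2 and C5, opens with it. Which bonds have to be made? No new bond forms between atoms that were apart. Instead, C5-C1 rises to a double bond and C3-C2 rises to a double bond, while C1-C3 drops to a single bond. What stays in place? The methoxyphenyl group stays on C3, the cyano group stays on C2, and the oxygen stays on C5.

As drawn, from left to right, this step is an electrocyclic ring opening of a cyclobutenone to a vinylketene.

Now, what does this step cost? The saddle point and the minima on both sides were optimised at B3LYP-D3(BJ)/def2-SVP, in the gas phase. Every other level you meet below is a single point on those geometries. Two questions lie open. How high is the barrier at each level? And how far does each number stand from the one at the level of the geometry?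

First the convention: barriers are counted from the minimum at the reactant end of the path; unless something else is named they are given in electronic energy, in the gas phase, at B3LYP-D3(BJ)/def2-SVP. How high is the climb from the ring to the saddle point? The calculation finds a barrier in electronic energy above the minimum at the reactant end of the path at B3LYP-D3(BJ)/def2-SVP in the gas phase that comes to 21.0 kcal/mol. Now take the single points, one at a time. The first brings a barrier in electronic energy above the minimum at the reactant end of the path at B3LYP/6-31G(d)//B3LYP-D3(BJ)/def2-SVP in the gas phase that comes to 21.6 kcal/mol. The next one carries a barrier in electronic energy above the minimum at the reactant end of the path at B3LYP/def2-SVP//B3LYP-D3(BJ)/def2-SVP in the gas phase that comes to 21.6 kcal/mol. Then comes a barrier in electronic energy above the minimum at the reactant end of the path at B3LYP-D3(BJ)/def2-TZVP//B3LYP-D3(BJ)/def2-SVP in the gas phase that comes to 19.1 kcal/mol.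

What about the two ends of the path, the ring `COc1ccc(C2=CC(=O)[C@H]2C#N)cc1` and the open chain `COc1ccc(/C(C=C=O)=C/C#N)cc1`? Here you start from a reaction energy in electronic energy between the minima at the two ends of the path at B3LYP-D3(BJ)/def2-SVP in the gas phase that comes to -3.7 kcal/mol. Take the single points in the same order. The first yields a reaction energy in electronic energy between the minima at the two ends of the path at B3LYP/6-31G(d)//B3LYP-D3(BJ)/def2-SVP in the gas phase that comes to -2.0 kcal/mol. The second has a reaction energy in electronic energy between the minima at the two ends of the path at B3LYP/def2-SVP//B3LYP-D3(BJ)/def2-SVP in the gas phase that comes to -3.0 kcal/mol. The third carries a reaction energy in electronic energy between the minima at the two ends of the path at B3LYP-D3(BJ)/def2-TZVP//B3LYP-D3(BJ)/def2-SVP in the gas phase that comes to -5.4 kcal/mol.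

Now set the barriers beside the one at the level of the geometry, in the same order. What does the first single point do? Going from B3LYP-D3(BJ)/def2-SVP to B3LYP/6-31G(d)//B3LYP-D3(BJ)/def2-SVP, in electronic energy in the gas phase, moves the barrier, counted from the minimum at the reactant end of the path, by 0.6 kcal/mol, which counts as about the same. And what does the dispersion term do? At B3LYP-D3(BJ)/def2-SVP, in electronic energy, the D3(BJ) dispersion term moves the barrier, counted from the minimum at the reactant end of the path, by 0.6 kcal/mol, which counts as about the same. And the remaining level? Going from B3LYP-D3(BJ)/def2-SVP to B3LYP-D3(BJ)/def2-TZVP//B3LYP-D3(BJ)/def2-SVP, in electronic energy in the gas phase, lowers the barrier, counted from the minimum at the reactant end of the path, by 1.9 kcal/mol.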